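A: Start with what the forecaster could see. It had the two drawn structures, the list of bonds that change, and the questions asked. It had no energy, no length and no bond order from any calculation.

B: Then let us read the same drawings. What is the reactant?

A: The reactant is `CC1=CNC(=O)N(C)C1`, a six-membered ring. With labels it is `C[C:3]1=[CH:4]N[C:5](=O)[N:9](C)C1`. C5 is the carbonyl carbon and sits between two nitrogens, one of them N9, which carries a methyl group. C3 carries a methyl group as well and is drawn with a double bond to C4.

B: And the product?

A: The product is `C[N:9]1C[C@@:3]1(C)[C@H:4]1N[C:5]1=O`. It holds two three-membered rings joined by C3-C4. One ring contains N9 and C3, the other contains C4, C5 and the nitrogen that bears hydrogen.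

B: So which bonds have to move?

A: N9-C5 breaks. N9-C3 forms, which gives the ring with the methylated nitrogen. C5-C4 forms, which gives the ring with the carbonyl group. C3-C4 drops to a single bond. The four reacting atoms make a ring of four at the transition state.

B: How did the forecaster get from that to its guesses?

A: The forecaster reasoned that two small rings are built while a delocalised urea linkage and a conjugated double bond are destroyed. It reasoned that the reaction should therefore cost a great deal of energy. From that it expected a transition state that looks like the product. The forecaster argued that the price of the new rings would have to be paid before the system could settle into them.

B: And the distances?

A: The forecaster thought that N9-C3 and N9-C5 should both stand at intermediate but advanced distances, given a product-like transition state. It expected a very high barrier.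

B: Now the calculation. What does the geometry at the saddle point look like?

A: The calculation gives lengths of 1.60 Å for C5-C4 and 1.76 Å for N9-C3 and 1.66 Å for N9-C5 at the transition state. For reference, it places N9-C5 at 1.38 Å at the reactant end of the path, and it places N9-C3 at 1.45 Å at the product end of the path.

B: How far have the bonds changed there? State the convention beforehand.

A: The convention: bond orders are Wiberg bond orders in the IAO basis and charges are IAO charges, at B3LYP-D3(BJ)/def2-SVP. By that measure C5-C4 has made 72% of its change in bond order at the transition state, and N9-C5 has made 44% of its change in bond order. For the third bond, N9-C3 has made 58% of its change in bond order.

B: And the average?

A: The calculation finds that on average the three forming and breaking bonds stand at 58% of their change in bond order. It also finds that the path has a single stage.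

B: Do the charges shift on the two carbons of the former double bond?

A: For C3 the calculation gives a charge of -0.05 e on C3 at the reactant end of the path and a charge of 0.17 e on C3 at the transition state. For C4 it gives a charge of -0.06 e on C4 at the reactant end of the path and a charge of -0.20 e on C4 at the transition state.

B: Then the energies. How are they counted?

A: The convention for energies: unless something else is named, an energy here is an electronic energy at ωB97M-V/def2-TZVP on geometries from B3LYP-D3(BJ)/def2-SVP in the gas phase, and a barrier is counted from the minimum at the reactant end of the path. The calculation gives a barrier of 109.3 kcal/mol in electronic energy above the minimum at the reactant end of the path at ωB97M-V/def2-TZVP//B3LYP-D3(BJ)/def2-SVP in the gas phase.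

B: And the two ends of the path?

A: Between them the calculation gives a reaction energy of 71.0 kcal/mol in electronic energy between the minima at the two ends of the path at ωB97M-V/def2-TZVP//B3LYP-D3(BJ)/def2-SVP in the gas phase.

B: Go through the items one by one. The barrier?

A: On the barrier: the blind forecast of 64.0 kcal/mol for the barrier in electronic energy above the minimum at the reactant end of the path at ωB97M-V/def2-TZVP//B3LYP-D3(BJ)/def2-SVP in the gas phase came out 45.3 kcal/mol too low.

B: The place of the transition state?

A: On its position: the blind forecast that the transition state would be late does not hold: the transition state is central.

B: The new bond to nitrogen?

A: On N9-C3: the blind forecast of 2.05 Å for N9-C3 at the transition state came out 0.29 Å too long.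

B: And the bond that opens the ring?

A: On N9-C5: the forecast of 2.00 Å for N9-C5 came out 0.34 Å too long.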